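`C[S:3]C1CC1.Fc1c(F)c(F)c([C:6](=[O:8])[O:9][OH:5])c(F)c1F`

Start with the sulfur, class. What sits on S3? You find a methyl group on one side and a cyclopropyl group on the other: two carbon neighbours, no oxygen, no formal charge. That cyclopropyl ring has three carbon atoms. Now turn to the partner. What sits next to its reacting atoms? You see a chain of two oxygens, O9 and O5, with H5 at the end of it. O9 is joined to the carbonyl carbon C6, and C6 carries O8 as a double bond and a benzene ring with five fluorine atoms on it.

Write the whole reaction down with its labels: `C[S:3]C1CC1.Fc1c(F)c(F)c([C:6](=[O:8])[O:9][OH:5])c(F)c1F>>C[S@:3](C1CC1)=[O:5].Fc1c(F)c(F)c([C:6]([OH:8])=[O:9])c(F)c1F`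

What can you read off it? On the left S3 has no bond to oxygen, and on the right it has one, to O5. The sulfide `C[S:3]C1CC1` has become the sulfoxide `C[S@@:3](=[O:5])C1CC1`. And the hydrogen? H5 starts on O5 and ends on O8, the oxygen that was the carbonyl oxygen. So S3-O5 forms and H5-O8 forms, while O5-O9 breaks and O5-H5 breaks. Where does that leave C6? In the acid `[O:9]=[C:6]([OH:8])c1c(F)c(F)c(F)c(F)c1F` the double bond at C6 goes to O9, and O8 holds the former H5 as a hydroxyl group. O9-C6 rises to a double bond and C6-O8 drops to a single bond. The benzene ring and its fluorine atoms stand as drawn on both sides. All of this belongs to the same step, through one saddle point. How high is the barrier to it?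

No structure was relaxed in a solvent: each number there rests on single points at the gas-phase geometries and is set against the gas phase; energies are electronic, at B3LYP-D3(BJ)/def2-SVP, the barrier counted from the complex of the two partners; 0.5 kcal/mol or less counts as about the same. For this step the calculation finds a barrier of 8.9 kcal/mol in the gas phase. In the conductor-like model acetonitrile lowers the barrier by 1.8 kcal/mol and toluene lowers it by 0.9 kcal/mol. In SMD acetonitrile lowers the barrier by 0.9 kcal/mol and toluene lowers it by 0.5 kcal/mol: the second counts as about the same as in the gas phase. The two continuum models part most for acetonitrile: SMD gives a barrier 0.9 kcal/mol higher than the conductor-like model. The new bond at S3 is drawn as a double bond to O5 in `C[S@@:3](=[O:5])C1CC1`. The charges are IAO charges. The named atoms are S3 of the sulfide and H5, O5, O9, C6 and O8 of the peroxy acid group, and at them S3-O5 and H5-O8 form, O5-H5 and O5-O9 break, O9-C6 rises to a double bond and C6-O8 drops to a single bond. At the transition state the named atoms bear 0.53 e more charge, signs aside, than at the reactant end of the path. In every 100 steps computed alike whose named atoms bear over 0.10 e more charge, signs aside, at the transition state, acetonitrile in the conductor-like model lowers the barrier in 62, raises it in 17 and leaves it about the same in 21: this step belongs to the 62 with the lower barrier; in SMD acetonitrile lowers this step's barrier.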